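How high a barrier does this aryl radical face in reaching its own allyl group? Let us put the step on the board: `O(C[CH:6]=[CH2:3])c1c(cc(OCc2ccc3ccccc3n2)c[c:5]1)[C@@]1(c2ccccc2)[C@H]2C[C@H](CC2)C1>>c1[c:5]2c(OC[C@H:6]2[CH2:3])c([C@]2([C@@H]3CC[C@H](C2)C3)c2ccccc2)cc1OCc1ccc2c(n1)cccc2`.

In kind, the step is an attack of an aryl radical on an allyl group that closes a five-membered ring.

We begin with the bonds. The radical carbon is C5, and the alkene carbons are C6 and C3. A new bond, C6-C5, forms between the aromatic ring and the inner alkene carbon. C3-C6 becomes single, and C3 becomes a methylene radical in the product. No bond breaks.

Now we look around the reacting atoms. C5 has a ring carbon bearing hydrogen on one side and the ring carbon bearing the allyl oxygen on the other. A methylene group joins that oxygen to C6. The aromatic ring carries a quinolinylmethoxy group as well. The ring carbon next to the oxygen-bearing carbon holds a norbornyl carbon, and that norbornyl carbon also bears a phenyl group.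

Two questions follow from this drawing. How far apart are C6 and C5 at the transition state, and what has happened to the alkene bond there? The optimised saddle point shows a C6-C5 separation of 2.32 Å in the transition state, alongside C3-C6 measuring 1.34 Å in the transition state. For comparison, we write down C3-C6 measuring 1.32 Å at the path's start. The other side of the drawing carries C3-C6 measuring 1.48 Å at the path's product end and C6-C5 measuring 1.52 Å in the path's last minimum.

We can now return to our opening question. For the energies, the measure is gas-phase free energy (Grimme's treatment of low modes, 1 atm and 298 K), from the reactant-side minimum.

The geometries and energies were produced by OrbMol v2, a neural network potential.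

The aryl radical faces a 4.3 kcal/mol barrier. And where does the step finish? The calculation assigns it a -32.8 kcal/mol reaction energy between the two end minima. One starting conformer stands behind the barrier. The potential stands in for ωB97M-V in def2-TZVPD.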